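Start with the drawing, `Cl[C:3]#[N+:8][N-:5]c1ccccc1.c1cncc([C:9]#[CH:7])c1>>Cl[c:3]1[n:8][n:5](-c2ccccc2)[cH:7][c:9]1-c1cccnc1`, and read off what sits on the reacting atoms. In the first molecule, C3 carries a chlorine and N5 carries a phenyl ring. N8 stands between them with a positive formal charge, and N5 has a negative one. In the second molecule, a triple bond joins C9 and C7. C9 carries a pyridine ring and C7 a hydrogen. Which new bonds must appear? C3-C9 forms and N5-C7 forms. The product holds a five-membered ring with two neighbouring nitrogens. The step drawn here, read from left to right, is a 1,3-dipolar cycloaddition of a nitrile imine to an alkyne.

What would you forecast from the structures alone? The forecaster judged the dipole to be a reactive, unstabilized species. It reasoned that joining C3 to the substituted carbon C9 would be the less favorable orientation of the two. The forecaster expected a barrier a little above the usual one for such a dipole. The forecaster reasoned that a triple bond and a dipole give way to an aromatic ring, so it expected a strongly negative reaction energy.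

Now you need a convention. Unless something else is named, an energy here is an electronic energy at ωB97M-V/def2-TZVP on geometries from B3LYP-D3(BJ)/def2-SVP in the gas phase and a barrier is counted from the separated molecules. How high is the barrier, then? The calculation gives a barrier of 5.4 kcal/mol at ωB97M-V/def2-TZVP//B3LYP-D3(BJ)/def2-SVP in the gas phase, in electronic energy, above the separated molecules. The blind forecast of 12.0 kcal/mol for the barrier in electronic energy above the separated molecules at ωB97M-V/def2-TZVP//B3LYP-D3(BJ)/def2-SVP in the gas phase turned out 6.6 kcal/mol too high.

Walk through the kinds of energy from there. With zero-point energy you have a barrier of 5.7 kcal/mol at ωB97M-V/def2-TZVP//B3LYP-D3(BJ)/def2-SVP in the gas phase, in electronic energy with zero-point energy, above the separated molecules. Enthalpy brings a barrier of 5.7 kcal/mol at ωB97M-V/def2-TZVP//B3LYP-D3(BJ)/def2-SVP in the gas phase, in enthalpy, above the separated molecules. Harmonic free energy brings a barrier of 17.6 kcal/mol at ωB97M-V/def2-TZVP//B3LYP-D3(BJ)/def2-SVP in the gas phase, in free energy (harmonic, 1 atm), above the separated molecules. The treatment of low modes after Grimme gives each vibration an entropy between that of a harmonic oscillator and that of a free rotor, closer to the rotor the softer the vibration, while zero-point energy and enthalpy stay harmonic. With that treatment you get a barrier of 19.4 kcal/mol at ωB97M-V/def2-TZVP//B3LYP-D3(BJ)/def2-SVP in the gas phase, in free energy (low modes after Grimme, 1 atm), above the separated molecules. Move the standard state and the harmonic route shows a barrier of 15.7 kcal/mol at ωB97M-V/def2-TZVP//B3LYP-D3(BJ)/def2-SVP in the gas phase, in free energy (harmonic, 1 M), above the separated molecules. The low-mode route then shows a barrier of 17.5 kcal/mol at ωB97M-V/def2-TZVP//B3LYP-D3(BJ)/def2-SVP in the gas phase, in free energy (low modes after Grimme, 1 M), above the separated molecules.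

From where do you count? The complex offers a second starting point, and from it you find a barrier of 8.7 kcal/mol at ωB97M-V/def2-TZVP//B3LYP-D3(BJ)/def2-SVP in the gas phase, in electronic energy, above the complex of the two partners. The same start, in low-mode free energy, offers a barrier of 10.5 kcal/mol at ωB97M-V/def2-TZVP//B3LYP-D3(BJ)/def2-SVP in the gas phase, in free energy (low modes after Grimme, 1 atm), above the complex of the two partners. Counted from the complex of the two partners the barrier in electronic energy at B3LYP-D3(BJ)/def2-SVP in the gas phase is 5.7 kcal/mol higher than counted from the separated molecules. One caution: in a basis of this size each partner borrows the other's basis functions once the two are close, which lowers the complex and the transition state by a few kcal/mol against the separated molecules (basis-set superposition).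

Where does the step lead? The step has a reaction energy of -113.0 kcal/mol at ωB97M-V/def2-TZVP//B3LYP-D3(BJ)/def2-SVP in the gas phase, in electronic energy, between the minima at the two ends of the path. The step shows a reaction energy of -107.5 kcal/mol at B3LYP-D3(BJ)/def2-SVP in the gas phase, in electronic energy, between the minima at the two ends of the path. The step carries a reaction energy of -116.4 kcal/mol at ωB97M-V/def2-TZVP//B3LYP-D3(BJ)/def2-SVP in the gas phase, in electronic energy, between the separate, relaxed molecules of the two sides. The blind forecast of -65.0 kcal/mol for the reaction energy in electronic energy between the separate, relaxed molecules of the two sides at ωB97M-V/def2-TZVP//B3LYP-D3(BJ)/def2-SVP in the gas phase turned out 51.4 kcal/mol too high.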